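Straight off the drawing, the groups at the reacting atoms: `C[c:10]1[n:9][n:2][cH:3][n:7][n:8]1.CC[C:11]#[C:6]C(=O)OC>>CC[C:11]1=[C:6](C(=O)OC)[C@@:10]2(C)[N:9]=[N:2][C@@H:3]1[N:7]=[N:8]2`. The step drawn here, read from left to right, is a Diels-Alder reaction of an azine with an alkyne.

The azine, `C[c:10]1[n:9][n:2][cH:3][n:7][n:8]1`, is a six-membered ring of C10, N9, N2, C3, N7 and N8: two carbons and four nitrogens. C10 carries a methyl group and C3 carries a hydrogen. The alkyne, `CC[C:11]#[C:6]C(=O)OC`, is an open chain in which C6 carries the methyl ester group and C11 carries an ethyl group. The drawing pairs the methyl-bearing C10 with the ester-bearing C6, and the hydrogen-bearing C3 with the ethyl-bearing C11. Two bonds form, both new on the product side: C10-C6 and C3-C11. No link between two atoms is gone; the other changes are changes of bond order. C6-C11 is a triple bond in the alkyne and a double bond in the product. In the azine ring, C10-N8, C10-N9, N7-C3 and N2-C3 each drops to a single bond, and N8-N7 and N9-N2 each rise to a double bond. The product, `CC[C:11]1=[C:6](C(=O)OC)[C@:10]2(C)[N:8]=[N:7][C@H:3]1[N:2]=[N:9]2`, is one bicyclic molecule with C10 and C3 as its bridgeheads. Three bridges of two atoms each span them: the C6-C11 bridge, the N9-N2 bridge and the N8-N7 bridge. C10 and C3 are both drawn as stereocentres, each with its configuration specified.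

The level is B3LYP-D3(BJ)/def2-SVP in the gas phase, for geometries and harmonic frequencies too; each reaction energy is the difference between the separate, relaxed molecules of the two sides: what the product side has, less what the reactant side has; the class is one in which two molecules become one. The electronic reaction energy of this step, -42.8 kcal/mol, becomes -39.2 kcal/mol with zero-point energy: the correction amounts to +3.6 kcal/mol. Joining two molecules into one turns part of their free motion into vibrations; each vibration holds zero-point energy even at absolute zero, and the product side carries more of that energy: the surplus is the correction. Class aside, over 30,156 computed steps in which two molecules become one, none larger than 28 non-hydrogen atoms, the median of the corrections is +4.5 kcal/mol and four in five fall between +3.4 kcal/mol and +5.6 kcal/mol; so the rule by the count of molecules reads, for a step of no known class: its electronic reaction energy plus 4.5 kcal/mol, with 1.1 kcal/mol as the margin. That margin comes from the classes counted, most of them cycloadditions, and holds less often outside them. The 182 steps counted for this class have their median correction at +3.5 kcal/mol, and four in five of the corrections lie between +3.0 kcal/mol and +3.9 kcal/mol; the step told here stands inside that range. For a further step of the class: add 3.5 kcal/mol to its electronic reaction energy to obtain the one with zero-point energy; margin 0.5 kcal/mol (how far that range reaches from its median: at least four in five of the counted steps stay within that margin); what the margin covers is the correction's spread, not the error of a reaction energy. The rule by the count of molecules, worked on this step, gives -38.3 kcal/mol where the calculation has -39.2 kcal/mol: 0.9 kcal/mol apart, inside that rule's margin of 1.1 kcal/mol. By the class's median, -42.8 kcal/mol plus 3.5 kcal/mol, the estimate for this step is -39.3 kcal/mol: a gap of 0.1 kcal/mol to the computed -39.2 kcal/mol, inside the class's margin of 0.5 kcal/mol; of the two the class's rule lands nearer.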